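Student: When somebody quotes "the barrier" for this substitution, which number is meant?

Tutor: Look at the structures as drawn. The reaction is `CC(C)(C)[O-:7].C1CC1[CH2:9][Br:2]>>CC(C)(C)[O:7][CH2:9]C1CC1.[Br-:2]`. O7 carries the negative charge and sits on a carbon that bears three methyl groups. C9 is a methylene carbon with two hydrogens, the bromine Br2 and a three-membered carbon ring as its neighbours. O7-C9 forms and C9-Br2 breaks, and bromide leaves with the charge.

A forecaster who saw only these structures reasoned as follows. It reasoned that a primary carbon should leave the side opposite the bromine fairly open to attack. The ring was expected to act mostly as a spectator that adds only slightly to the cost. The forecaster judged the three methyl groups around the oxygen to be the main source of extra barrier. Bromide was expected to help as a good leaving group, and the forecaster thought that the anion would stay reactive in a polar aprotic medium. For the reaction energy, the forecaster argued that a strong carbon-oxygen bond would replace a weaker carbon-bromine bond. It reasoned that the charge would pass from a hard oxygen to a polarizable bromide, and it expected the crowded ether to take some of that energy back.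

Now a convention is needed for the energies: barriers are counted from the separated molecules; the geometries were optimised in that medium too; unless something else is named they are given in electronic energy, in a conductor-like polarizable continuum model of acetonitrile, at ωB97M-V/def2-TZVP//B3LYP-D3(BJ)/ma-def2-SVP (with p functions on hydrogen). With that fixed, the saddle point lies at a barrier in electronic energy above the separated molecules at ωB97M-V/def2-TZVP//B3LYP-D3(BJ)/ma-def2-SVP (with p functions on hydrogen) in a conductor-like polarizable continuum model of acetonitrile that comes to 6.1 kcal/mol. On the height of the climb, the blind forecast of 21.0 kcal/mol for the barrier in electronic energy above the separated molecules at ωB97M-V/def2-TZVP//B3LYP-D3(BJ)/ma-def2-SVP (with p functions on hydrogen) in a conductor-like polarizable continuum model of acetonitrile was 14.9 kcal/mol too high. Across the whole step the calculation finds a -53.4 kcal/mol reaction energy in electronic energy between the separate, relaxed molecules of the two sides at ωB97M-V/def2-TZVP//B3LYP-D3(BJ)/ma-def2-SVP (with p functions on hydrogen) in a conductor-like polarizable continuum model of acetonitrile. The blind forecast of -20.0 kcal/mol for the reaction energy in electronic energy between the separate, relaxed molecules of the two sides at ωB97M-V/def2-TZVP//B3LYP-D3(BJ)/ma-def2-SVP (with p functions on hydrogen) in a conductor-like polarizable continuum model of acetonitrile was 33.4 kcal/mol too high.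

The same saddle point can also be counted from another starting point. The two partners form a complex, and from there one obtains a barrier in electronic energy above the complex of the two partners at ωB97M-V/def2-TZVP//B3LYP-D3(BJ)/ma-def2-SVP (with p functions on hydrogen) in a conductor-like polarizable continuum model of acetonitrile that comes to 11.3 kcal/mol. At the geometry's own level, counted from the complex of the two partners the barrier in electronic energy at B3LYP-D3(BJ)/ma-def2-SVP (with p functions on hydrogen) in a conductor-like polarizable continuum model of acetonitrile is 3.6 kcal/mol higher than counted from the separated molecules. One caution: in a basis of this size each partner borrows the other's basis functions once the two are close, which lowers the complex and the transition state by a few kcal/mol against the separated molecules (basis-set superposition).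

What remains is the level of theory on unchanged geometries: keeping the structures of the saddle point and of the minima on both sides as B3LYP-D3(BJ)/ma-def2-SVP (with p functions on hydrogen) gave them, the barrier in electronic energy above the separated molecules in a conductor-like polarizable continuum model of acetonitrile is 4.9 kcal/mol at B3LYP-D3(BJ)/ma-def2-SVP (with p functions on hydrogen), 2.7 kcal/mol at B3LYP-D3(BJ)/def2-TZVP, 6.5 kcal/mol at M06-2X/def2-TZVP, 7.1 kcal/mol at ωB97X-D/def2-TZVP and 6.1 kcal/mol at ωB97M-V/def2-TZVP.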